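Take nothing on trust, and start with what the drawing alone can vouch for, at the reactant end of the path: `Cl[Si:7]Cl.C[SiH:4](C)c1c(F)c(F)c(F)c(F)c1F>>C[Si:4](C)(c1c(F)c(F)c(F)c(F)c1F)[SiH:7](Cl)Cl`. On the left stand two separate molecules. In the first, Si7 carries two chlorine atoms and nothing more. In the second, Si4 carries two methyl groups, a benzene ring with five fluorine atoms on it, and H4. On the right there is one molecule. Si4 keeps its two methyl groups and its ring, Si7 keeps both chlorine atoms, the two silicon atoms are joined, and the former H4 is bonded to Si7. Count the changes by their labels. Si7-Si4 forms. Si7-H4 forms. Si4-H4 breaks. That makes two bonds that form and one that breaks. H4 moves from one silicon atom to the other. Si7 has two bonds on the left of the arrow and four on the right, while Si4 has four on both sides, with Si7 in the place of H4. The step drawn here, read from left to right, is an insertion of a silylene into the Si-H bond of a hydrosilane.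

The drawing is silent on energies and on the state of the bonds along the way, and a sceptic asks what any number is a number of. The setting, unless another is named: electronic energy, B3LYP-D3(BJ)/def2-SVP, the gas phase, with a barrier measured from the complex of the two partners. The bond orders are of Wiberg's kind, in the IAO basis.

Now the atoms themselves. Si4-H4 is the one bond that must break. How long is it on the climb, and how do Si7-Si4 and Si7-H4 compare with it? 25% of the way along the stretch of the path in which the bonds change, the electronic energy at B3LYP-D3(BJ)/def2-SVP in the gas phase lies 12.3 kcal/mol above the complex of the two partners; Si7-Si4 measures 2.79 Å (bond order 0.19), Si7-H4 measures 1.80 Å (0.31), Si4-H4 measures 1.53 Å (0.62).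

The path runs in one stage. But where, on that stretch, does the saddle point lie? The transition state comes at 67% of the stretch of the path in which the bonds change. Judged by how far the bond changes have come, the transition state is late. How high is it? The calculation finds a 25.0 kcal/mol barrier at B3LYP-D3(BJ)/def2-SVP in the gas phase, in electronic energy, above the complex of the two partners. Beside that comes a 21.2 kcal/mol barrier at ωB97M-V/def2-TZVP//B3LYP-D3(BJ)/def2-SVP in the gas phase, in electronic energy, above the complex of the two partners.

A doubter goes back to Si4-H4 once more: is anything of that bond left near the close of the stretch, and what has become of Si7-Si4 and Si7-H4? 97% of the way along the stretch of the path in which the bonds change, the electronic energy at B3LYP-D3(BJ)/def2-SVP in the gas phase lies 12.2 kcal/mol above the complex of the two partners; Si7-Si4 measures 2.35 Å (bond order 0.85), Si7-H4 measures 1.53 Å (0.86), Si4-H4 measures 2.36 Å (0.04). From the point at 97% of that stretch the energy has 38.1 kcal/mol yet to fall to the minimum at the product end of the path. For the whole step the calculation gives a -25.9 kcal/mol reaction energy at B3LYP-D3(BJ)/def2-SVP in the gas phase, in electronic energy, between the minima at the two ends of the path.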